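`C[Si](C)(C)O/[C:3](=[CH:4]/[O:2][C:7](C)=O)[C:1](C)=[O:5]>>C[Si](C)(C)O/[C:3]([CH:4]=[O:2])=[C:1](\C)[O:5][C:7](C)=O`

`C[C:7](=O)[O:2]/[CH:4]=[C:3](/c1ccncc1)[C:1](C)=[O:5]>>C[C:7](=O)[O:5]/[C:1](C)=[C:3](/c1ccncc1)[CH:4]=[O:2]`

One class holds both reactions shown: taken from left to right as drawn, either one is a 1,5-shift of an acyl group between the two oxygens of an enol ester of a 1,3-dicarbonyl compound.

The single change from one member to the other is the group on C3: the trimethylsiloxy member has a trimethylsiloxy group there, bonded through its oxygen, and the 4-pyridyl member has a 4-pyridyl ring, bonded through the ring carbon opposite the nitrogen. On the left-hand side of both, C3 is double-bonded to C4, C4 carries the ester oxygen O2, O2 is bonded to the acetyl carbon C7, and C1 on C3 is a ketone carbon with O5 as its carbonyl oxygen. On the right-hand side of both, C3 is double-bonded to C1, C1 carries O5 as the ester oxygen with C7 on it, and C4 is an aldehyde carbon with O2 as its carbonyl oxygen. The O5-C7 bond forms and the O2-C7 bond breaks. C1-C3 rises to a double bond and C3-C4 drops to a single bond. C4-O2 rises to a double bond and O5-C1 drops to a single bond. C3 is itself an atom whose bonds change, and the group stands directly on it on both sides. O2 and O5 are each two bonds from C3, and C7 is three bonds from it: through O2 on the left, through O5 on the right.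

Right-hand side less left-hand side, taken between the reactant and the product, each at its lowest located minimum: that is either member's reaction energy; what is compared throughout is the electronic reaction energy at B3LYP-D3(BJ)/def2-SVP; a difference of 1.0 kcal/mol or less is too close to call; above that, the lower reaction energy is the more negative or less positive one; reactants and products keep their gas-phase structures, and the solvent model is applied to these in a single-point calculation.

For the reaction energy in the gas phase the calculation returns 1.1 kcal/mol for the trimethylsiloxy member and 2.6 kcal/mol for the 4-pyridyl member: the trimethylsiloxy member is lower in reaction energy by 1.5 kcal/mol.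

The trimethylsiloxy member has a reaction energy of 1.2 kcal/mol in a conductor-like polarizable continuum model of toluene, the 4-pyridyl member one of 3.2 kcal/mol; the trimethylsiloxy member's reaction energy is the lower of the two, by 2.0 kcal/mol.

Run the 4-pyridyl member's reaction forwards and the trimethylsiloxy member's backwards, on paper: the energy of that exchange is the 4-pyridyl member's reaction energy less the trimethylsiloxy member's.

The shifts from the gas phase to the conductor-like model of toluene are +0.1 kcal/mol (the trimethylsiloxy member) and +0.6 kcal/mol (the 4-pyridyl member); that takes the difference from +1.5 kcal/mol to +2.0 kcal/mol: a change of 0.5 kcal/mol.

In this class, where 292 pairs of 222 reactions are counted, the median sizes are 0.1 kcal/mol for the shift of a reaction energy and 0.2 kcal/mol for the change of a difference; in eight pairs out of ten the change stays at 0.4 kcal/mol or less; ranking is possible in the gas phase for 76 pairs: in the conductor-like model of toluene the ranking comes out the same in 63, opposite in none, too close to call in 13; this pair is part of that count.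

If the pair is a new one of this class, no correction is applied: the difference in the gas phase is taken over in the conductor-like model of toluene, and eight times out of ten that misses by 0.4 kcal/mol or less; the ranking is kept in 63 of 76 ranked pairs; in this class one reaction energy alone shifts no more than a difference changes: 0.1 kcal/mol against 0.2 kcal/mol in the median; the counts compare one setting with the other and give no verdict on the continuum model.

This pair: a change of 0.5 kcal/mol in the difference, outside the 0.4 kcal/mol that covers eight pairs in ten; the ranking is the same both times: the trimethylsiloxy member lies lower in the gas phase and in the conductor-like model of toluene.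

How often such an estimate holds was counted on some computed cases of the class; for further cases it may hold less often.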